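Bonds to make and break in `CS[C:5](=[S:9])[O:3][CH2:4][CH2:7]C(=O)N(C)C>>CS[C:5]([SH:9])=[O:3].CN(C)C(=O)[CH:7]=[CH2:4]`: H7-S9 forms, H7-C7 breaks, C4-O3 breaks. As drawn, from left to right, this step is a Chugaev elimination.

Notes to self on the reactant, `CS[C:5](=[S:9])[O:3][CH2:4][CH2:7]C(=O)N(C)C`. C5 is the thiocarbonyl carbon, and it carries three groups: a methylthio group, S9 by a double bond, and O3 by a single bond. O3 links C5 to a chain of two carbons. C4 is a methylene that bears O3 and C7. C7 is a methylene too, with H7 as one of its two hydrogens, and it carries the dimethylamide group through the amide carbonyl carbon. The amide nitrogen has two methyl groups and no hydrogen. One molecule goes in, two come out, and no other reagent is drawn.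

The hydrogen on the move is H7: it leaves C7, a carbon joined to the amide carbonyl carbon, and ends on S9, the thiocarbonyl sulfur. The reacting atoms are H7, S9, C5, O3, C4 and C7, and at the saddle point they form a ring of six atoms.

Now the two products. In `CS[C:5](=[O:3])[SH:9]`, O3-C5 rises to a double bond, C5-S9 drops to a single bond, and S9 now bears the former H7; C5 keeps its methylthio group. In `[CH2:4]=[CH:7]C(=O)N(C)C`, C7-C4 rises to a double bond, C4 is now a terminal methylene, and C7 bears one hydrogen and the dimethylamide group.

Electronic energies in the gas phase, barriers from the reactant at its lowest located minimum; both levels on geometries from B3LYP-D3(BJ)/def2-SVP. 38.9 kcal/mol at B3LYP/def2-SVP, 37.4 kcal/mol at B3LYP-D3(BJ)/def2-SVP: this step's barrier moves by -1.5 kcal/mol between the two. Over 94 steps of the class, computed alike, that change has a median of -0.5 kcal/mol; its middle eight tenths run from -1.6 kcal/mol to +0.8 kcal/mol: this step lies inside that span. Between B3LYP/def2-SVP and B3LYP-D3(BJ)/def2-SVP the class's median move is small, -0.5 kcal/mol: on a next step of this class computed alike it is the allowance that counts: 1.3 kcal/mol around the barrier at B3LYP/def2-SVP with the median added, as in eight of ten or more of these steps. For this step too the sum came within the allowance: 38.4 kcal/mol, 1.0 kcal/mol from its barrier at B3LYP-D3(BJ)/def2-SVP; taken as it is, the barrier at B3LYP/def2-SVP misses that at B3LYP-D3(BJ)/def2-SVP by 1.5 kcal/mol; this step is itself among the 94 steps counted.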